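Start with the groups around the reacting atoms, and read them off `CCO[C@@H:4](C)[C:1](=O)[N:8]=[N+:6]=[N-:7]`. What does C4 carry? It carries an ethoxy group through its oxygen, a methyl group, one hydrogen and, as its fourth neighbour, C1. C4 is a stereocentre, and the drawing marks it as one. And C1? It is a carbonyl carbon, with a double bond to its oxygen and a single bond to N8. At N8 an azide group begins, the chain N8, N6, N7, drawn with a double bond between each pair of neighbours, a formal plus charge on N6 and a formal minus charge on N7. You are looking at an acyl azide. Now take the whole change as drawn: `CCO[C@@H:4](C)[C:1](=O)[N:8]=[N+:6]=[N-:7]>>CCO[C@@H:4](C)[N:8]=[C:1]=O.[N:6]#[N:7]`. As drawn, from left to right, this step is a Curtius rearrangement.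

One molecule goes in and two come out. Which bonds change, and between which atoms? Two bonds break: C4-C1 and N8-N6. One new bond forms: C4-N8. Two further bonds change their order: C1-N8 rises to a double bond, and N6-N7 rises to a triple bond. What leaves? N6 and N7 leave as dinitrogen, `N#N`, with no formal charge on either atom. What remains is an isocyanate, `CCO[C@@H:4](C)[N:8]=[C:1]=O`. In it N8 bears C4 and a double bond to C1, and C1 bears N8 and its oxygen, each by a double bond. The ethoxy group, the methyl group and the hydrogen stay on C4, and the drawn stereo mark stays too, with N8 in the place that C1 held.

Both barriers are electronic energies in the gas phase, counted from the reactant at its lowest located minimum, on geometries from B3LYP-D3(BJ)/def2-SVP. The barrier of this step: 34.0 kcal/mol at B3LYP/def2-SVP; 34.0 kcal/mol at B3LYP-D3(BJ)/def2-SVP; the move, 0.0 kcal/mol. Among the 203 steps of its class computed alike the median move is +0.3 kcal/mol; between -0.2 kcal/mol and +0.6 kcal/mol lie eight of ten: this step lies inside that span. The class's median move, +0.3 kcal/mol, is small: what counts on a next step of this class computed alike is the allowance: the barrier at B3LYP/def2-SVP with the median added came within 0.5 kcal/mol of the barrier at B3LYP-D3(BJ)/def2-SVP in eight of ten or more of these steps. Held against this step: the sum, 34.3 kcal/mol, lies 0.3 kcal/mol from the barrier at B3LYP-D3(BJ)/def2-SVP, 34.0 kcal/mol: inside the allowance.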